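`c1coc(-[c:2]2[c:8]([O:11][CH2:4][CH:3]=[CH2:5])cc[cH:10][cH:1]2)n1`

A: An oxazole ring sits on C2 and an allyloxy chain on its neighbour C8, as drawn in `c1coc(-[c:2]2[c:8]([O:11][CH2:4][CH:3]=[CH2:5])cc[cH:10][cH:1]2)n1>>C1=C[CH:10]=[CH:1][C@@:2](c2ncco2)([CH2:5][CH:3]=[CH2:4])[C:8]1=[O:11]`.

B: What makes up that chain?

A: O11 holds C4, C4 holds C3, and the terminal methylene C5 stands on C3. In the ring, C1 stands next to C2 and C10 next to C1.

B: Which bonds must change to reach the product?

A: C2-C5 forms and O11-C4 breaks. C8-O11 rises to a double bond, C4-C3 rises to a double bond, and C3-C5 drops to a single bond. So C2 ends up holding both the oxazole ring and the allyl group, and C8 is a ketone carbon. The step drawn here, read from left to right, is a Claisen-type [3,3]-sigmatropic rearrangement of an allyl vinyl or allyl aryl ether, sulfide or amine.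

B: What does the saddle point look like?

A: Six of the labelled atoms form a ring there, in a chair shape, and C1-C2 lies outside that ring.

B: At which level was that geometry found?

A: The saddle point and the minima on both sides were optimised at B3LYP-D3(BJ)/def2-SVP, and each other level here is a single point on those geometries. The setting, unless another is named: electronic energy, B3LYP-D3(BJ)/def2-SVP, the gas phase, with a barrier measured from the reactant at its lowest located minimum.

B: Then what is open? What does each other level do to the barrier, how high is the barrier at each level, and how large is the reaction energy?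

A: Shifts come first. Take the two levels that differ from the geometry's level in basis set alone. Going from B3LYP-D3(BJ)/def2-SVP to B3LYP-D3(BJ)/6-31G(d)//B3LYP-D3(BJ)/def2-SVP, in electronic energy in the gas phase, lowers the barrier, counted from the reactant at its lowest located minimum, by 2.0 kcal/mol. Going from B3LYP-D3(BJ)/def2-SVP to B3LYP-D3(BJ)/def2-TZVP//B3LYP-D3(BJ)/def2-SVP, in electronic energy in the gas phase, lowers the barrier, counted from the reactant at its lowest located minimum, by 2.1 kcal/mol.

B: And the two levels with another name in front of the basis set?

A: Going from B3LYP-D3(BJ)/def2-SVP to M06-2X/6-311+G(d,p)//B3LYP-D3(BJ)/def2-SVP, in electronic energy in the gas phase, raises the barrier, counted from the reactant at its lowest located minimum, by 4.9 kcal/mol. Going from B3LYP-D3(BJ)/def2-SVP to ωB97X-D/def2-TZVP//B3LYP-D3(BJ)/def2-SVP, in electronic energy in the gas phase, raises the barrier, counted from the reactant at its lowest located minimum, by 5.6 kcal/mol.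

B: What are the barriers themselves, in the same order of levels, with the geometry's own level in front?

A: The barrier in electronic energy above the reactant at its lowest located minimum in the gas phase, always with the saddle point and the minima on both sides as optimised at B3LYP-D3(BJ)/def2-SVP, comes to 34.9 kcal/mol at B3LYP-D3(BJ)/def2-SVP, 32.9 kcal/mol at B3LYP-D3(BJ)/6-31G(d), 32.8 kcal/mol at B3LYP-D3(BJ)/def2-TZVP, 39.8 kcal/mol at M06-2X/6-311+G(d,p) and 40.5 kcal/mol at ωB97X-D/def2-TZVP.

B: Now the reaction energies, in that order.

A: In the calculation the step itself carries a reaction energy that comes to 16.1 kcal/mol between the reactant and the product, each at its lowest located minimum, in electronic energy at B3LYP-D3(BJ)/def2-SVP in the gas phase. The first single point gives a reaction energy that comes to 14.9 kcal/mol between the reactant and the product, each at its lowest located minimum, in electronic energy at B3LYP-D3(BJ)/6-31G(d)//B3LYP-D3(BJ)/def2-SVP in the gas phase, and the second gives a reaction energy that comes to 14.5 kcal/mol between the reactant and the product, each at its lowest located minimum, in electronic energy at B3LYP-D3(BJ)/def2-TZVP//B3LYP-D3(BJ)/def2-SVP in the gas phase. Next stands a reaction energy that comes to 13.1 kcal/mol between the reactant and the product, each at its lowest located minimum, in electronic energy at M06-2X/6-311+G(d,p)//B3LYP-D3(BJ)/def2-SVP in the gas phase, and then a reaction energy that comes to 12.2 kcal/mol between the reactant and the product, each at its lowest located minimum, in electronic energy at ωB97X-D/def2-TZVP//B3LYP-D3(BJ)/def2-SVP in the gas phase.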